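`C=CC[N:9]=[N+:2]=[N-:8].N#C[C:1](C#N)=[CH2:6]`

Both reactions share one partner, `[CH2:6]=[C:1](C#N)C#N`, whose C1 carries two cyano groups and whose C6 is a bare methylene end. Both also share a chain of three nitrogens, N9, N2 and N8, with a carbon group on N9. In each reaction the chain and the partner join across their ends, and the drawn product holds a five-membered ring. The allyl case, with its atoms labelled, is `C=CC[N:9]=[N+:2]=[N-:8].N#C[C:1](C#N)=[CH2:6]>>C=CC[N:9]1[N:2]=[N:8][CH2:6][C:1]1(C#N)C#N`. The ethyl case is drawn in the same way.

What happens to the bonds is the same in both drawings. Two bonds form: N9-C1 and N8-C6. C1-C6 drops to a single bond, and N9-N2 drops to a single bond.

What differs, then? Only the group on N9. The allyl member starts from `C=CC[N:9]=[N+:2]=[N-:8]`, the ethyl member from `CC[N:9]=[N+:2]=[N-:8]`. The allyl group holds a carbon-carbon double bond and the ethyl group holds none, and neither group takes part in the drawn bond changes. The group does sit directly on an atom that gains a bond. Does the swap touch the barrier, and in which direction? Does it touch the new bond at N9, the new bond at the other end of the chain, both, or neither? Does it touch the energy of the whole step?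

The barrier comes up for settling here. The setting, unless another is named: electronic energy, ωB97M-V/def2-TZVP//B3LYP-D3(BJ)/def2-SVP, the gas phase, with a barrier measured from the separated molecules. In the calculation, going from the ethyl member to the allyl member raises the barrier in electronic energy above the separated molecules at ωB97M-V/def2-TZVP//B3LYP-D3(BJ)/def2-SVP in the gas phase by 2.5 kcal/mol, from 15.9 kcal/mol to 18.4 kcal/mol.

With that settled, the transition states come next. The group stands on N9. The bond to ask about next is N9-C1. How long is it in each member? N9-C1 at the transition state of the allyl member, 2.22 Å, is shorter than that bond at the transition state of the ethyl member, 2.26 Å.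

N8-C6 lies at the opposite end of the chain from the group. How does it compare across the pair, and how far has each new bond come? Bond orders are Wiberg bond orders in the IAO basis, at B3LYP-D3(BJ)/def2-SVP. Across the pair, the two members are about the same in the N8-C6 distance, the share of its change in bond order that N9-C1 has made and the share of its change in bond order that N8-C6 has made, all at the transition state.

Which new bond has come further within each member? Take the allyl member. N8-C6 is further along than N9-C1 at the transition state of the allyl member, and N9-C1 at the transition state of the allyl member, 2.22 Å, is longer than N8-C6, 1.91 Å. Then the ethyl member. N8-C6 is further along than N9-C1 at the transition state of the ethyl member, and N8-C6 at the transition state of the ethyl member, 1.89 Å, is shorter than N9-C1, 2.26 Å.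

Where on the path do these structures stand? The transition state is early in both members.

Where does the step end, once the ring is closed? The reaction energy in electronic energy between the separate, relaxed molecules of the two sides at ωB97M-V/def2-TZVP//B3LYP-D3(BJ)/def2-SVP in the gas phase for the ethyl member, -24.1 kcal/mol, and that for the allyl member, -24.7 kcal/mol, are about the same.

One question remains: how do the barriers look with the method that produced the geometries? With that method, the barrier in electronic energy above the separated molecules at B3LYP-D3(BJ)/def2-SVP in the gas phase for the ethyl member, 9.8 kcal/mol, is lower than that for the allyl member, 11.5 kcal/mol.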